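Let us put the step on the board and look at it for a while: `O=C(C1(NC(=O)/[CH:7]=[CH:1]/c2ccc(cc2)O)CC1)OC.[CH:8]1[CH:4]=[CH:3]C[CH:2]=1.FC(F)(F)c1cc(cc(c1)NC(=S)Nc1cc(C(F)(F)F)cc(C(F)(F)F)c1)C(F)(F)F>>COC(C1(CC1)NC([C@H:7]1[C@H:3]2[CH:4]=[CH:8][C@@H:2]([C@@H:1]1c1ccc(O)cc1)C2)=O)=O.FC(F)(c1cc(cc(NC(Nc2cc(C(F)(F)F)cc(C(F)(F)F)c2)=S)c1)C(F)(F)F)F`.

The forecaster thought that the cyclopentadiene would arrive locked in its reactive shape and that this would help the barrier. The forecaster had the drawings, the changing bonds, the method and the questions, but no number.

The reaction is a Diels-Alder reaction of an unsaturated carbonyl compound with a thiourea beside it.

Let us read the drawing together. C7 carries the amide carbonyl and C1 carries the para-hydroxyphenyl ring. C1-C2 and C7-C3 are the new bonds. C7-C1 becomes single, C2-C8 and C4-C3 drop to single bonds, and C8-C4 rises to a double bond.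

Back to the forecaster's reasoning on the barrier. The forecaster reasoned that the diaryl thiourea would act only as a double donor to a carbonyl of the substrate. It reasoned that this would lower the acceptor orbital of the alkene and the barrier with it. The forecaster judged the alkene to be only modestly activated. The forecaster argued that an amide would be a weaker acceptor than an ester or a ketone. It expected the para-hydroxyphenyl group to donate electrons into the alkene. It also expected the new bonds to sacrifice conjugation between the alkene and the ring. All of this should raise the barrier. The forecaster reasoned that the partners in the gas phase would begin as a stabilised pair. That should make the barrier somewhat larger than a value from separated reactants.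

Now the two new bonds, as the forecaster pictured them. The forecaster thought that the carbonyl would polarise the alkene and that C1 would be the electrophilic end. It reasoned that the aryl group would stabilise positive charge developing at C1. C1-C2 was expected to be the shorter new bond at the transition state, and C7-C3 was expected to be the longer. The forecaster expected a moderate gap between them.

Now we turn to the calculation.

The source of the energies and coordinates is a neural network potential named OrbMol v2. The potential was trained to match ωB97M-V with def2-TZVPD. A small network taught on like steps at the potential's target DFT level corrected both geometries and energies.

Barriers count from the minimum on the reactant side, in gas-phase electronic energy; at the reactant end the molecules lie together as one complex.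

The climb to the saddle point comes out as a 17.4 kcal/mol barrier. The barrier starts from one arrangement and conformer of the partners, and a lower one is not ruled out.

The blind forecast of 20.0 kcal/mol for the barrier turned out 2.6 kcal/mol too high.

For the step as a whole we have a -22.0 kcal/mol reaction energy from one end of the path to the other, where the products lie together as one complex.

What does the transition state look like?

GFN2-xTB provided the Wiberg bond orders.

The two new bonds appear as C1-C2 with a bond order of 0.37 in the transition structure and C7-C3 with a bond order of 0.27. The alkene carbons carry C7-C1 with a bond order of 1.40. Around the diene carbons we find C2-C8 with a bond order of 1.43, C8-C4 with a bond order of 1.41 and C4-C3 with a bond order of 1.48.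

Let us write the distances beside these. In the product we find C1-C2 at 1.57 Å at the end of the path and a C7-C3 distance of 1.57 Å at the path's end.

Turning to the saddle point, we see a C1-C2 distance of 2.10 Å in the transition state.

The forecast of 2.12 Å for C1-C2 lay 0.02 Å too long.

The partner bond on the board stands at a C7-C3 distance of 2.29 Å in the transition state.

The guess of 2.42 Å for C7-C3 lay 0.13 Å too long. Not drawn is a hydrogen bond at all three points, from a hydrogen on nitrogen of the diaryl thiourea to a carbonyl oxygen (two bonds from C7). The carbonyl group on the alkene lies under the diene (endo), and the other approach is not told here.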